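Bonds to sort out in `c1cncc([C:8]2=[CH:6][CH2:1]C[CH2:7]2)c1>>c1cncc([C:8]2=[CH:7]C[CH:1]=[CH:6]2)c1.[H][H]`: H7-H1 has to be made, and H7-C7 and C1-H1 have to be broken. Around them, C7-C8 rises to a double bond and C6-C1 rises to a double bond, while C8-C6 drops to a single bond. As drawn, from left to right, this step is a loss of dihydrogen from a five-membered ring (a 1,4-elimination across the ring).

Reading the drawing: the five-membered ring stays closed on both sides. C8 bears the pyridine ring and carries no hydrogen. The two departing hydrogens sit on C1 and C7, and the unlabelled methylene carbon between those two atoms keeps both of its own.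

Geometries: the saddle point and the minima on both sides were optimised at B3LYP-D3(BJ)/def2-SVP, and every other level here is a single point on those geometries. Note to self: keep the level attached to each number whenever I quote it. How high is the barrier for this step? How far does that number differ from level to level? What does the reaction energy come to at each level?

The level is B3LYP-D3(BJ)/def2-SVP in the gas phase and the energies are given in electronic energy, unless something else is named; a barrier is counted from the reactant at its lowest located minimum.

Shifts come ahead of the barriers themselves, and two other basis sets with the same functional are the place to start. For this step, going from B3LYP-D3(BJ)/def2-SVP to B3LYP-D3(BJ)/6-31G(d)//B3LYP-D3(BJ)/def2-SVP, in electronic energy in the gas phase, raises the barrier, counted from the reactant at its lowest located minimum, by 2.8 kcal/mol. Then, going from B3LYP-D3(BJ)/def2-SVP to B3LYP-D3(BJ)/def2-TZVP//B3LYP-D3(BJ)/def2-SVP, in electronic energy in the gas phase, moves the barrier, counted from the reactant at its lowest located minimum, by 0.1 kcal/mol, which counts as about the same.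

Next come the other three functionals, each with the basis set of the step just taken. Here, going from B3LYP-D3(BJ)/def2-SVP to PBE0-D3(BJ)/def2-TZVP//B3LYP-D3(BJ)/def2-SVP, in electronic energy in the gas phase, moves the barrier, counted from the reactant at its lowest located minimum, by 0.0 kcal/mol, which counts as about the same. Then, going from B3LYP-D3(BJ)/def2-SVP to ωB97M-V/def2-TZVP//B3LYP-D3(BJ)/def2-SVP, in electronic energy in the gas phase, raises the barrier, counted from the reactant at its lowest located minimum, by 3.4 kcal/mol. Finally, going from B3LYP-D3(BJ)/def2-SVP to ωB97X-D/def2-TZVP//B3LYP-D3(BJ)/def2-SVP, in electronic energy in the gas phase, raises the barrier, counted from the reactant at its lowest located minimum, by 5.3 kcal/mol.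

Now the barriers, in the same order of levels, with the geometry's own level at the head. For the loss of dihydrogen drawn above, on the geometries optimised at B3LYP-D3(BJ)/def2-SVP, the saddle point's and those of the minima on both sides, the barrier in electronic energy above the reactant at its lowest located minimum in the gas phase comes to 61.2 kcal/mol at B3LYP-D3(BJ)/def2-SVP, 64.0 kcal/mol at B3LYP-D3(BJ)/6-31G(d), 61.4 kcal/mol at B3LYP-D3(BJ)/def2-TZVP, 61.2 kcal/mol at PBE0-D3(BJ)/def2-TZVP, 64.6 kcal/mol at ωB97M-V/def2-TZVP and 66.5 kcal/mol at ωB97X-D/def2-TZVP.

Now the reaction energies, in that order again.

The calculation finds a 33.4 kcal/mol reaction energy in electronic energy between the separate, relaxed molecules of the two sides at B3LYP-D3(BJ)/def2-SVP in the gas phase. Next stands a 34.0 kcal/mol reaction energy in electronic energy between the separate, relaxed molecules of the two sides at B3LYP-D3(BJ)/6-31G(d)//B3LYP-D3(BJ)/def2-SVP in the gas phase. Then comes a 30.5 kcal/mol reaction energy in electronic energy between the separate, relaxed molecules of the two sides at B3LYP-D3(BJ)/def2-TZVP//B3LYP-D3(BJ)/def2-SVP in the gas phase. The step also has a 35.1 kcal/mol reaction energy in electronic energy between the separate, relaxed molecules of the two sides at PBE0-D3(BJ)/def2-TZVP//B3LYP-D3(BJ)/def2-SVP in the gas phase. After that stands a 33.1 kcal/mol reaction energy in electronic energy between the separate, relaxed molecules of the two sides at ωB97M-V/def2-TZVP//B3LYP-D3(BJ)/def2-SVP in the gas phase. The series closes with a 34.5 kcal/mol reaction energy in electronic energy between the separate, relaxed molecules of the two sides at ωB97X-D/def2-TZVP//B3LYP-D3(BJ)/def2-SVP in the gas phase.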